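What has to be made and broken on the way from left to right? Start from the drawing: `COC/[C:8](C)=[S+:6]/[O-:5].COC(=O)[CH:4]=[CH2:1]>>COC[C@:8]1(C)[S:6][O:5][CH2:1][C@@H:4]1C(=O)OC`.

As drawn, from left to right, this step is a 1,3-dipolar cycloaddition of a sulfine (a thiocarbonyl oxide) to an alkene. This sulfine has two forms, and this step starts from the one with the larger group on carbon across from the oxygen; its barrier and reaction energy count from that form alone.

You need two new bonds: C8-C4 forms between the sulfine carbon and the alkene carbon that bears the ester group, and O5-C1 forms between the sulfine oxygen and the methylene end of the alkene. Does anything break outright? The drawing shows no bond lost altogether. Instead, C8-S6 drops to a single bond, and C4-C1 drops to a single bond. Now, what sits on the reacting atoms? C8 carries a methyl group and a methoxymethyl group. S6 holds the formal positive charge and O5 the formal negative charge. C4 carries one hydrogen and the methoxycarbonyl group, and C1 carries two hydrogens. What do you get on the right? A neutral five-membered ring, read round as C8, S6, O5, C1 and C4. C8 and C4 are stereocentres in the product, and the transition state of this step is endo, with the ester carbonyl group s-trans to the reacting C4-C1 double bond.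

As its zero a barrier has the separated molecules; the barriers told here are electronic energies, all at B3LYP-D3(BJ)/def2-SVP; no structure was relaxed in a solvent model: each such model acts on the gas-phase geometries as they are. For this step a barrier of 5.2 kcal/mol in the gas phase stands beside one of 8.2 kcal/mol in a conductor-like polarizable continuum model of acetonitrile, and the shift is +3.0 kcal/mol. Among the steps counted for the class, 492 in all, the same change of medium shifts the barrier by +2.5 kcal/mol in the median, and by +1.2 kcal/mol to +3.6 kcal/mol in eight of ten; this step belongs to those counted and lies within that span. When a further step of the class is taken up, its barrier in the gas phase plus 2.5 kcal/mol stands for the one in the conductor-like model of acetonitrile; the margin that goes with the estimate is 1.3 kcal/mol (so far does the span reach from its median); no error of a continuum model is in that margin, only the spread of the shift; more than half of the median shift is margin here (1.3 kcal/mol of 2.5 kcal/mol): the direction carries to a further step, the size much less so. Carried out on this step, the rule gives 5.2 kcal/mol plus 2.5 kcal/mol, that is 7.7 kcal/mol, beside 8.2 kcal/mol computed in the conductor-like model of acetonitrile; the gap, 0.5 kcal/mol, lies inside the margin; with nothing added the gap would be 3.0 kcal/mol. A basis as small as def2-SVP describes oxidised sulfur poorly. With the geometries unchanged, a better level, ωB97M-V/def2-TZVP, gives this step a gas-phase barrier of 17.7 kcal/mol.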